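The case pairs `CC(C)(C)[CH:5]=[N+:9]=[N-:1]` with `CC(=O)[C:2]#[CH:8]`. In the first molecule C5 carries a tert-butyl group and one hydrogen, and it is joined to N9, which bears the formal positive charge; the terminal N1 bears the formal negative charge. In the second molecule C2 carries the acetyl group, while C8 is the hydrogen-bearing end of the triple bond. The product `CC(=O)[C:2]1=[CH:8][N:1]=[N:9][C@H:5]1C(C)(C)C` is a five-membered ring as drawn, in which the tert-butyl carbon and the acetyl-bearing carbon are neighbours. Two bonds form, C5-C2 and N1-C8. The drawn structures also show that C5-N9 drops to a single bond, and that C2-C8 goes from triple to double. At the saddle point the reacting atoms form a ring of five atoms.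

The saddle point and the minima on both sides of it were optimised at B3LYP-D3(BJ)/def2-SVP in the gas phase, and every other level discussed below is a single point on those geometries. What the structures leave open is quantitative. How high is the barrier at the level of the optimisation? How far does the number differ when the same geometries are evaluated at another level? As a convention for what comes next, energies are given in electronic energy at B3LYP-D3(BJ)/def2-SVP in the gas phase, unless something else is named, and a barrier is counted from the separated molecules.

For the geometry's own level the calculation yields a barrier in electronic energy above the separated molecules at B3LYP-D3(BJ)/def2-SVP in the gas phase that comes to 4.3 kcal/mol. The accompanying thermochemistry is a -59.7 kcal/mol reaction energy in electronic energy between the separate, relaxed molecules of the two sides at B3LYP-D3(BJ)/def2-SVP in the gas phase.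

Next in the series of names comes the level that gives a barrier in electronic energy above the separated molecules at B3LYP/def2-SVP//B3LYP-D3(BJ)/def2-SVP in the gas phase that comes to 12.8 kcal/mol. Set against the optimisation level, in electronic energy in the gas phase, the change from B3LYP-D3(BJ)/def2-SVP to B3LYP/def2-SVP//B3LYP-D3(BJ)/def2-SVP raises the barrier, counted from the separated molecules, by 8.6 kcal/mol. Between the two sides of the equation this single point finds a -51.1 kcal/mol reaction energy in electronic energy between the separate, relaxed molecules of the two sides at B3LYP/def2-SVP//B3LYP-D3(BJ)/def2-SVP in the gas phase.

The remaining level has another name in both of its parts, and its single points return a barrier in electronic energy above the separated molecules at M06-2X/6-31G(d)//B3LYP-D3(BJ)/def2-SVP in the gas phase that comes to 6.5 kcal/mol. It also provides a -65.0 kcal/mol reaction energy in electronic energy between the separate, relaxed molecules of the two sides at M06-2X/6-31G(d)//B3LYP-D3(BJ)/def2-SVP in the gas phase. What is shown applies to these three levels and this one saddle point; for the last of them, in electronic energy in the gas phase, the change from B3LYP-D3(BJ)/def2-SVP to M06-2X/6-31G(d)//B3LYP-D3(BJ)/def2-SVP raises the barrier, counted from the separated molecules, by 2.2 kcal/mol.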